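The first thought on seeing these structures goes to the ring that the two molecules close between them: `CC(=O)[C:3](C)=[N+:7]=[N-:5].COC(=O)C[C:4]#[CH:1]>>COC(=O)C[C:4]1=[CH:1][C@:3](C)(C(C)=O)[N:7]=[N:5]1`. As drawn, from left to right, this step is a 1,3-dipolar cycloaddition of a diazo compound to an alkyne. Partner A is `CC(=O)[C:3](C)=[N+:7]=[N-:5]`, which bears C3, N5 and N7, and partner B is `[CH:1]#[C:4]CC(=O)OC`, which bears C1 and C4.

In partner A, C3 carries a methyl group and an acetyl group and is bonded to N7, with N5 at the outer end of the diazo unit. In partner B, C1 is the terminal carbon with the alkyne hydrogen, and C4 carries a methylene group that leads on to the ester group. Two new bonds form, C3-C1 and N5-C4, and C3, N7, N5, C4 and C1 become the five atoms of the ring. C3-N7 drops to a single bond, and C1-C4 is drawn as a triple bond on the left and as a double bond on the right. The acetyl group and the ester group come through the step unchanged as drawn, so the question concerns the five ring atoms alone.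

From the drawing alone the forecaster reasoned that the acetyl group on C3 would draw electron density out of the dipole and make it a less eager nucleophile. The forecaster pictured the same group as lowering the frontier orbitals of the dipole. The forecaster judged the alkyne to be essentially unactivated because its ester group stood behind a methylene link. It assumed that neither partner would be strongly polarized toward the other. It argued that losing the triple bond and the conjugation of the acyl diazo unit would cost energy before the new bonds paid back. The forecaster inferred a barrier from these costs and put a figure on it.

The forecaster thought the carbon end of the dipole to be the more nucleophilic terminus. It reasoned that C1 would be the more electrophilic end of the alkyne. C3-C1 should therefore be the shorter of the two forming bonds at the transition state. It reasoned that N5-C4 would trail because the terminal nitrogen was a poorer nucleophile and C4 bore the substituent. The forecaster concluded that the transition state would be early with the ring only beginning to close.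

The calculation locates a saddle point with a single imaginary frequency of 485i cm-1, and along the path the bonds change in one stage. Across the gap from the diazo carbon to the terminal alkyne carbon, the optimised structure has C3-C1 measuring 2.20 Å at the transition state; the forecast of 2.25 Å for C3-C1 is 0.05 Å longer than the calculated value and counts as a hit. For the bond at the nitrogen end of the dipole, the geometry shows N5-C4 measuring 2.26 Å, and the forecast of 2.55 Å for N5-C4 is 0.29 Å longer than the calculated value. Once the ring has closed, the path ends with C3-C1 measuring 1.50 Å at the product end of the path and N5-C4 measuring 1.43 Å. A further view of these two bonds comes from the vibration that carries the structure across the saddle point. C3-C1 makes up 56% of the stretching of the two forming bonds in the imaginary mode, and N5-C4 makes up 44% of the stretching of the two forming bonds in the imaginary mode.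

What the two molecules offer each other can be read from their frontier orbitals. Partner A has the HOMO of partner A at -6.5 eV at B3LYP-D3(BJ)/def2-SVP and the LUMO of partner A at -2.0 eV at B3LYP-D3(BJ)/def2-SVP. Partner B has the HOMO of partner B at -7.5 eV at B3LYP-D3(BJ)/def2-SVP and the LUMO of partner B at 0.1 eV at B3LYP-D3(BJ)/def2-SVP. The gap from the HOMO of partner B to the LUMO of partner A at B3LYP-D3(BJ)/def2-SVP, 5.5 eV, is smaller than the gap from the HOMO of partner A to the LUMO of partner B at B3LYP-D3(BJ)/def2-SVP, 6.5 eV.

Energies enter next, and unless something else is named, barriers are counted from the separated molecules and given in electronic energy, in the gas phase, at ωB97M-V/def2-TZVP//B3LYP-D3(BJ)/def2-SVP. Each molecule must change shape on the way to the saddle point. The electronic distortion energy of partner A at B3LYP-D3(BJ)/def2-SVP in the gas phase, 20.8 kcal/mol, is larger than that of partner B, 9.5 kcal/mol. The two reshaped molecules then meet with an electronic interaction energy of -20.4 kcal/mol between the two distorted partners at the transition state at B3LYP-D3(BJ)/def2-SVP in the gas phase. Over the whole step there is a reaction energy that comes to -53.0 kcal/mol in electronic energy between the separate, relaxed molecules of the two sides at ωB97M-V/def2-TZVP//B3LYP-D3(BJ)/def2-SVP in the gas phase.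

How high is the barrier itself? Level after level on the same structures (the saddle point and the minima on both sides, from B3LYP-D3(BJ)/def2-SVP), the barrier in electronic energy above the separated molecules in the gas phase reads 9.8 kcal/mol at B3LYP-D3(BJ)/def2-SVP, 13.8 kcal/mol at B3LYP-D3(BJ)/def2-TZVP, 13.4 kcal/mol at M06-2X/6-311+G(d,p), 11.7 kcal/mol at M06-2X/6-31G(d) and 13.7 kcal/mol at ωB97M-V/def2-TZVP; the blind forecast of 20.0 kcal/mol for the barrier in electronic energy above the separated molecules at ωB97M-V/def2-TZVP//B3LYP-D3(BJ)/def2-SVP in the gas phase lies 6.3 kcal/mol over the calculated value.

There remains the state of the bonds at the saddle point. By bond order is meant the Wiberg bond order in the IAO basis, by charge the IAO charge, at B3LYP-D3(BJ)/def2-SVP. The two forming bonds carry a C3-C1 bond order of 0.31 at the transition state and an N5-C4 bond order of 0.28. The bonds present from the start of the path carry a C3-N7 bond order of 1.24, a C1-C4 bond order of 2.53 and an N7-N5 bond order of 2.26. Set against the whole path, C3-C1 has made 31% of its change in bond order, and N5-C4 has made 25% of its change in bond order. On average the two forming bonds stand at 28% of their change in bond order, and the blind forecast that the transition state would be early holds: the saddle point is early.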